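Question: how high is the barrier for the loss of carbon dioxide from `C[C@@:3]1(c2cccc(Cl)c2)[CH2:4][C:5](=O)[O:9]1`, and which numbers can all carry that name?

Start with the drawn structure. The reactant holds a four-membered ring made of C3, C4, C5 and O9. C3 carries a methyl group and a chlorophenyl ring whose chlorine stands meta to the point of attachment. C4 is a methylene carbon. C5 carries the carbonyl oxygen outside the ring. With labels the step reads `C[C@@:3]1(c2cccc(Cl)c2)[CH2:4][C:5](=O)[O:9]1>>C[C:3](c1cccc(Cl)c1)=[CH2:4].O=[C:5]=[O:9]`. C4-C5 breaks and C3-O9 breaks. C4-C3 rises to a double bond and O9-C5 rises to a double bond, so the ring falls apart into the alkene `C=C(C)c1cccc(Cl)c1` and `O=C=O`.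

From the structures alone, the forecaster reasoned that opening a small ring and releasing a very stable small molecule would both push the reaction downhill. It expected a clearly exothermic step. For the barrier, the forecaster argued that the carbon-oxygen bond at the tertiary carbon could stretch ahead of the carbon-carbon bond. Positive charge was expected to build on that carbon, where the methyl group and the aryl ring should support it, while the carboxylate part would carry the negative charge. The forecaster thought that the chlorine would weaken this support only slightly. It therefore expected a barrier under that of an unsubstituted ring.

Now a convention is needed: the level is ωB97M-V/def2-TZVP//B3LYP-D3(BJ)/def2-SVP in the gas phase and the energies are given in electronic energy, unless something else is named; a barrier is counted from the reactant at its lowest located minimum. For the saddle point the calculation gives a barrier of 38.2 kcal/mol in electronic energy above the reactant at its lowest located minimum at ωB97M-V/def2-TZVP//B3LYP-D3(BJ)/def2-SVP in the gas phase. On the height of the climb: the blind forecast of 32.0 kcal/mol for the barrier in electronic energy above the reactant at its lowest located minimum at ωB97M-V/def2-TZVP//B3LYP-D3(BJ)/def2-SVP in the gas phase lies 6.2 kcal/mol under the calculated value. The products come out with a reaction energy of -7.1 kcal/mol in electronic energy between the separate, relaxed molecules of the two sides at ωB97M-V/def2-TZVP//B3LYP-D3(BJ)/def2-SVP in the gas phase. The blind forecast of -24.0 kcal/mol for the reaction energy in electronic energy between the separate, relaxed molecules of the two sides at ωB97M-V/def2-TZVP//B3LYP-D3(BJ)/def2-SVP in the gas phase lies 16.9 kcal/mol under the calculated value.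

The starting point of the count comes next. The same saddle point also shows a barrier of 38.1 kcal/mol in electronic energy above the minimum at the reactant end of the path at ωB97M-V/def2-TZVP//B3LYP-D3(BJ)/def2-SVP in the gas phase.

Then the level of theory, on unchanged geometries: the barrier in electronic energy above the reactant at its lowest located minimum in the gas phase, always with the saddle point and the minima on both sides as optimised at B3LYP-D3(BJ)/def2-SVP, comes to 31.5 kcal/mol at B3LYP-D3(BJ)/def2-SVP, 31.0 kcal/mol at B3LYP-D3(BJ)/6-31G(d), 28.0 kcal/mol at B3LYP-D3(BJ)/def2-TZVP and 38.2 kcal/mol at ωB97M-V/def2-TZVP. Against the level of the geometry itself, in electronic energy in the gas phase, the change from B3LYP-D3(BJ)/def2-SVP to B3LYP-D3(BJ)/6-31G(d)//B3LYP-D3(BJ)/def2-SVP moves the barrier, counted from the reactant at its lowest located minimum, by 0.6 kcal/mol, which counts as about the same. With the other basis set, in electronic energy in the gas phase, the change from B3LYP-D3(BJ)/def2-SVP to B3LYP-D3(BJ)/def2-TZVP//B3LYP-D3(BJ)/def2-SVP lowers the barrier, counted from the reactant at its lowest located minimum, by 3.5 kcal/mol.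

The medium comes at the end of the list. For acetonitrile, going from the gas phase to a conductor-like polarizable continuum model of acetonitrile at B3LYP-D3(BJ)/def2-SVP, in electronic energy, lowers the barrier, counted from the reactant at its lowest located minimum, by 6.2 kcal/mol. In the second model of that solvent, going from the gas phase to the SMD (solvation model based on density) continuum model of acetonitrile at B3LYP-D3(BJ)/def2-SVP, in electronic energy, lowers the barrier, counted from the reactant at its lowest located minimum, by 5.7 kcal/mol. For toluene, going from the gas phase to a conductor-like polarizable continuum model of toluene at B3LYP-D3(BJ)/def2-SVP, in electronic energy, lowers the barrier, counted from the reactant at its lowest located minimum, by 3.2 kcal/mol. Finally, going from the gas phase to the SMD (solvation model based on density) continuum model of toluene at B3LYP-D3(BJ)/def2-SVP, in electronic energy, lowers the barrier, counted from the reactant at its lowest located minimum, by 2.8 kcal/mol.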